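A: Start with what is drawn. The reactant is `[H]/N=C(/C)[N@@H+:9]([O-:1])[CH2:4]O`. N9 carries four things: a hydrogen, the oxide oxygen O1, the methylene carbon C4 and the carbon of the acetamidine unit. N9 has the formal positive charge, O1 the negative one.

B: And C4?

A: C4 is a methylene that bears a hydroxyl group, and it is bonded to N9. O1 and C4 are both attached to N9, with no bond between them.

B: The product?

A: `[H]/N=C(/C)[NH:9][O:1][CH2:4]O`. The formal charges are gone. N9 keeps its hydrogen, its amidine carbon and O1. C4 now sits on O1, still with its hydroxyl group.

B: So the methylene moves from nitrogen to the neighbouring oxygen.

A: Yes. The C4-O1 bond forms and the C4-N9 bond breaks. Nothing else changes in the drawing.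

B: Then my questions. Where do the atoms stand near the start of the bond changes? Where on the path is the transition state? Which of the two bonds has come further there? How high is the barrier?

A: Two conventions come in here. On the energies, unless something else is named, an energy here is an electronic energy at B3LYP-D3(BJ)/def2-SVP in the gas phase, and a barrier is counted from the minimum at the reactant end of the path. On the bonding, by bond order is meant the Wiberg bond order in the IAO basis, by charge the IAO charge.

B: Fine. Look at the three atoms N9, O1 and C4 near the reactant end.

A: In the calculation, 3% into the stretch of the path in which the bonds change, the electronic energy at B3LYP-D3(BJ)/def2-SVP in the gas phase stands at 10.6 kcal/mol above the minimum at the reactant end of the path; C4-O1 is 2.31 Å long (bond order 0.08), C4-N9 is 1.68 Å long (0.77).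

B: Next I want the saddle point located.

A: On that, the transition state comes at 57% of the stretch of the path in which the bonds change.

B: How does that place rate in terms of the bonds themselves?

A: Judged by how far the bond changes have come, the transition state is central.

B: Which bond has changed further at that point?

A: C4-N9 is further along than C4-O1 at the transition state.

B: Can each bond be given a midpoint of its own?

A: For the bond to nitrogen, C4-N9 reaches half of its change at 49% of the stretch of the path in which the bonds change. For the bond to oxygen, C4-O1 reaches half of its change at 66% of that stretch.

B: Is there a pause anywhere in the course of the bond changes?

A: As for the shape, along the path the bonds change in one stage.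

B: Now the height of the saddle point.

A: The path's own level yields a barrier of 49.3 kcal/mol in electronic energy above the minimum at the reactant end of the path at B3LYP-D3(BJ)/def2-SVP in the gas phase.

B: Is there a second energy on the same geometries?

A: The single-point energies lead to a barrier of 50.3 kcal/mol in electronic energy above the minimum at the reactant end of the path at ωB97M-V/def2-TZVP//B3LYP-D3(BJ)/def2-SVP in the gas phase.

B: Then go to the product end and look at the same three atoms again, with C4 now next to O1.

A: There, 99% into the stretch of the path in which the bonds change, the electronic energy at B3LYP-D3(BJ)/def2-SVP in the gas phase stands at 0.9 kcal/mol above the minimum at the reactant end of the path; C4-O1 is 1.59 Å long (bond order 0.84), C4-N9 is 2.21 Å long (0.01).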